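`C[C:7]1([CH3:6])C[C-:5](O)[NH+:2]=[N:4]1`

Question: follow the shift of the methyl group C6 in `C[C:7]1([CH3:6])C[C-:5](O)[NH+:2]=[N:4]1` from C7 to C5 along its computed path, and state where the transition state lies and how high the barrier is.

Answer. Begin at the reactant end, with every bond as drawn. With labels the reactant is `C[C:7]1([CH3:6])C[C-:5](O)[NH+:2]=[N:4]1`. It is a five-membered ring. C7 carries two methyl groups, one of which is C6, and is bonded to N4 and to the ring methylene group. On the other side of that methylene group stands C5, which bears the hydroxyl group and a formal negative charge. C5 is bonded to N2, which carries a hydrogen and a formal positive charge and is drawn with a double bond to N4. The product is `C[C:7]1=[N:4][NH:2][C:5](O)([CH3:6])C1`. Here C6 stands on C5, both formal charges are gone, N2 is joined to N4 by a single bond, and the ring is still five-membered.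

Reading the two structures against each other gives the bonds that change. C6-C7 breaks. C5-C6 forms. C7-N4, drawn single in the reactant, rises to a double bond. The methyl group thus moves between two ring carbons that are separated by the methylene group.

Three things are open. How many stages does the path have? Where on it does the transition state come? How high is the barrier?

Two conventions are needed for what comes next. On the bonds, the bond orders are of Wiberg's kind, in the IAO basis. On the energies, barriers are counted from the minimum at the reactant end of the path; unless something else is named they are given in electronic energy, in the gas phase, at B3LYP-D3(BJ)/def2-SVP.

As to the form of the path, the path has a single stage.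

Now walk along it and watch C6, held between the carbon it leaves and the carbon it goes to. The pair of distances from C6 and the two bond orders are what to look at on the way up: at 25% of the stretch of the path in which the bonds change the electronic energy at B3LYP-D3(BJ)/def2-SVP in the gas phase is 37.1 kcal/mol above the minimum at the reactant end of the path, with C5-C6 at 2.48 Å (bond order 0.16), C6-C7 at 2.00 Å (0.66).

The next thing to ask is where the top is. In the calculation, the transition state comes at 38% of the stretch of the path in which the bonds change. On the same matter, judged by how far the bond changes have come, the transition state is central. For each of the two bonds to C6 there is also a mark of its own on the path. For the old bond, C6-C7 is half changed at 35% of the stretch of the path in which the bonds change. For the new bond, C5-C6 is half changed at 51% of that stretch.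

How high is the top? The path's own level gives a barrier of 40.5 kcal/mol in electronic energy above the minimum at the reactant end of the path at B3LYP-D3(BJ)/def2-SVP in the gas phase. A single-point energy on the same geometries yields a barrier of 40.9 kcal/mol in electronic energy above the minimum at the reactant end of the path at ωB97M-V/def2-TZVP//B3LYP-D3(BJ)/def2-SVP in the gas phase.

What remains is the product end. There the methyl group is to be looked for at C5, and the energy is to be read against the starting minimum: at 96% of the stretch of the path in which the bonds change the electronic energy at B3LYP-D3(BJ)/def2-SVP in the gas phase is 2.3 kcal/mol below the minimum at the reactant end of the path, with C5-C6 at 1.77 Å (bond order 0.89), C6-C7 at 2.60 Å (0.02).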